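In `FC(F)(F)[C@@H:7]1[CH:6]=[CH:3][CH:1]=[CH:8]1` a five-membered carbon ring carries a trifluoromethyl group and the hydrogen H7 on the same atom, C7. This is the only saturated ring carbon. Its two ring neighbours, C6 and C8, each bear one hydrogen and each open a double bond: one runs from C6 to C3, the other from C8 to C1, and C3 and C1 are joined by a single bond. The product `FC(F)(F)[C:7]1=[CH:6][CH:3]=[CH:1][CH2:8]1` has the same ring and the same substituent, but the former H7 now stands on C8, the direct neighbour of C7. Reading the two drawings side by side gives the list of changes. H7-C7 breaks and H7-C8 forms. C7-C6 rises to a double bond, and C6-C3 drops to a single bond. C3-C1 rises to a double bond, and C1-C8 drops to a single bond. The saturated position thus moves from C7 to C8, and the trifluoromethyl group ends on a doubly bonded carbon at one end of the diene. No atom leaves the molecule and no formal charge appears on either side.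

The saddle point of this hydrogen shift and the minima on both sides of it were optimised at B3LYP-D3(BJ)/def2-SVP in the gas phase; every other level is applied as a single point on those geometries. Two questions remain open. How high does the saddle point stand above the reactant? And by how much does that height move when the functional or the basis set is exchanged?

A convention comes before the energies: unless something else is named, an energy here is an electronic energy at B3LYP-D3(BJ)/def2-SVP in the gas phase, and a barrier is counted from the reactant at its lowest located minimum. For the hydrogen shift the calculation gives a 27.1 kcal/mol barrier in electronic energy above the reactant at its lowest located minimum at B3LYP-D3(BJ)/def2-SVP in the gas phase. With the same functional and the other basis set it gives a 28.2 kcal/mol barrier in electronic energy above the reactant at its lowest located minimum at B3LYP-D3(BJ)/def2-TZVP//B3LYP-D3(BJ)/def2-SVP in the gas phase. The second functional yields a 24.5 kcal/mol barrier in electronic energy above the reactant at its lowest located minimum at PBE0-D3(BJ)/def2-SVP//B3LYP-D3(BJ)/def2-SVP in the gas phase. The third functional yields a 28.2 kcal/mol barrier in electronic energy above the reactant at its lowest located minimum at ωB97X-D/6-311+G(d,p)//B3LYP-D3(BJ)/def2-SVP in the gas phase, and with its other basis set a 27.8 kcal/mol barrier in electronic energy above the reactant at its lowest located minimum at ωB97X-D/def2-TZVP//B3LYP-D3(BJ)/def2-SVP in the gas phase.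

What do the same levels give for the energy difference between the two isomers? At the geometry's own level the calculation gives a reaction energy of -2.3 kcal/mol in electronic energy between the separate, relaxed molecules of the two sides at B3LYP-D3(BJ)/def2-SVP in the gas phase. Next in the same order comes a reaction energy of -2.4 kcal/mol in electronic energy between the separate, relaxed molecules of the two sides at B3LYP-D3(BJ)/def2-TZVP//B3LYP-D3(BJ)/def2-SVP in the gas phase. The second functional gives a reaction energy of -2.5 kcal/mol in electronic energy between the separate, relaxed molecules of the two sides at PBE0-D3(BJ)/def2-SVP//B3LYP-D3(BJ)/def2-SVP in the gas phase. The third gives a reaction energy of -1.8 kcal/mol in electronic energy between the separate, relaxed molecules of the two sides at ωB97X-D/6-311+G(d,p)//B3LYP-D3(BJ)/def2-SVP in the gas phase, and then a reaction energy of -1.9 kcal/mol in electronic energy between the separate, relaxed molecules of the two sides at ωB97X-D/def2-TZVP//B3LYP-D3(BJ)/def2-SVP in the gas phase.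

The shifts of the barrier are taken in that order as well. According to the calculation, going from B3LYP-D3(BJ)/def2-SVP to B3LYP-D3(BJ)/def2-TZVP//B3LYP-D3(BJ)/def2-SVP, in electronic energy in the gas phase, raises the barrier, counted from the reactant at its lowest located minimum, by 1.2 kcal/mol. With the second functional, going from B3LYP-D3(BJ)/def2-SVP to PBE0-D3(BJ)/def2-SVP//B3LYP-D3(BJ)/def2-SVP, in electronic energy in the gas phase, lowers the barrier, counted from the reactant at its lowest located minimum, by 2.6 kcal/mol. For the third functional, going from B3LYP-D3(BJ)/def2-SVP to ωB97X-D/6-311+G(d,p)//B3LYP-D3(BJ)/def2-SVP, in electronic energy in the gas phase, raises the barrier, counted from the reactant at its lowest located minimum, by 1.1 kcal/mol. Finally, going from B3LYP-D3(BJ)/def2-SVP to ωB97X-D/def2-TZVP//B3LYP-D3(BJ)/def2-SVP, in electronic energy in the gas phase, moves the barrier, counted from the reactant at its lowest located minimum, by 0.7 kcal/mol, which counts as about the same.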